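`C=[C:7]=[O:8].C=[C:6]1O[N:1]1C`

Two bonds have to be made here, N1-C7 and C6-O8, and one has to go: N1-C6 breaks. The partners are `C=[C:7]=[O:8]` and `C=[C:6]1O[N:1]1C`. The second of these is a three-membered ring of carbon, oxygen and nitrogen; C6 carries a methylene group outside the ring and N1 carries a methyl group. In the other partner C7 is double-bonded both to O8 and to a methylene carbon.

Read off the drawings, the C7-O8 unit is pushed into the ring bond between N1 and C6. N1 takes up C7, C6 takes up O8, and C7-O8 drops to a single bond. What comes out is `C=[C:7]1[O:8][C:6](=C)O[N:1]1C`, a five-membered ring with two methylene groups outside it, one on C7 and one on C6. The ring oxygen that was attached to both C6 and N1 at the start keeps both of those attachments.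

At the saddle point the reacting atoms N1, C6, O8 and C7 form a ring of four atoms. Every structure along the way was optimised at B3LYP-D3(BJ)/def2-SVP; each other level is a single point on those structures.

A chemist planning this step has two plain questions. How high is the barrier? And how far does the answer differ from one level to the next?

A word on bookkeeping comes in front of the energies: what follows is electronic energy at B3LYP-D3(BJ)/def2-SVP in the gas phase wherever nothing else is named, with each barrier counted from the separated molecules. With that settled, the calculation finds a 30.5 kcal/mol barrier in electronic energy above the separated molecules at B3LYP-D3(BJ)/def2-SVP in the gas phase.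

Next is the level with the same name minus its dispersion term, which gives a 35.4 kcal/mol barrier in electronic energy above the separated molecules at B3LYP/def2-SVP//B3LYP-D3(BJ)/def2-SVP in the gas phase. As for the shift, set against B3LYP-D3(BJ)/def2-SVP, B3LYP/def2-SVP//B3LYP-D3(BJ)/def2-SVP raises the barrier, counted from the separated molecules, by 4.9 kcal/mol, both in electronic energy in the gas phase.

Then the two levels with the triple-zeta basis set. One of them yields a 35.4 kcal/mol barrier in electronic energy above the separated molecules at M06-2X/def2-TZVP//B3LYP-D3(BJ)/def2-SVP in the gas phase. Set against B3LYP-D3(BJ)/def2-SVP, M06-2X/def2-TZVP//B3LYP-D3(BJ)/def2-SVP raises the barrier, counted from the separated molecules, by 4.9 kcal/mol, both in electronic energy in the gas phase.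

The remaining level returns a 35.0 kcal/mol barrier in electronic energy above the separated molecules at ωB97M-V/def2-TZVP//B3LYP-D3(BJ)/def2-SVP in the gas phase. Set against B3LYP-D3(BJ)/def2-SVP, ωB97M-V/def2-TZVP//B3LYP-D3(BJ)/def2-SVP raises the barrier, counted from the separated molecules, by 4.4 kcal/mol, both in electronic energy in the gas phase.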